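What can be trusted before any energy appears? Only the structures, so those come first: `COC[N+:6](=[CH2:7])[B-:4](F)(F)[CH2:3]/[CH:5]=[CH:2]/C>>COC[N:6]([CH2:7][C@@H:2](C)[CH:5]=[CH2:3])[B:4](F)F`. On the left, B4 carries two fluorine atoms and is bonded to N6, which carries the methoxymethyl group and is doubly bonded to the methylene carbon C7. B4 also holds the methylene carbon C3. C3 is bonded to C5, and C5 is doubly bonded to C2, which bears a methyl group. Formally, N6 is positive and B4 negative; the product as drawn has neither charge. C2-C7 forms and C3-B4 breaks. C2-C5 drops to a single bond, C5-C3 rises to a double bond, and N6-C7 drops to a single bond. The step drawn here, read from left to right, is a transfer of the allyl group from boron to the imine carbon within the adduct of an allylborane with an imine, over a ring of six, giving an aminoborane.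

The saddle point and the minima on both sides were optimised at B3LYP-D3(BJ)/def2-SVP in gas phase. At the saddle point, the reacting atoms form a ring of six atoms in a chair. Every other level here is a single point on those geometries. What has to be known now? How high is the barrier, and how far does that number differ from level to level? Energies are given in electronic energy at B3LYP-D3(BJ)/def2-SVP in the gas phase and a barrier is counted from the reactant at its lowest located minimum, unless something else is named.

At the geometry's own level, the calculation gives a 3.2 kcal/mol barrier at B3LYP-D3(BJ)/def2-SVP in the gas phase, in electronic energy, above the reactant at its lowest located minimum. A single point with another basis set comes to a 2.9 kcal/mol barrier at B3LYP-D3(BJ)/6-31G(d)//B3LYP-D3(BJ)/def2-SVP in the gas phase, in electronic energy, above the reactant at its lowest located minimum. What do a different functional and a different basis set give? That single point comes to a 5.6 kcal/mol barrier at ωB97X-D/def2-TZVP//B3LYP-D3(BJ)/def2-SVP in the gas phase, in electronic energy, above the reactant at its lowest located minimum.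

Now the reaction energies, taken in the same order. What separates product from reactant? The geometry's own level shows a -27.5 kcal/mol reaction energy at B3LYP-D3(BJ)/def2-SVP in the gas phase, in electronic energy, between the reactant and the product, each at its lowest located minimum. The single point with another basis set shows a -28.4 kcal/mol reaction energy at B3LYP-D3(BJ)/6-31G(d)//B3LYP-D3(BJ)/def2-SVP in the gas phase, in electronic energy, between the reactant and the product, each at its lowest located minimum. The remaining single point comes to a -31.1 kcal/mol reaction energy at ωB97X-D/def2-TZVP//B3LYP-D3(BJ)/def2-SVP in the gas phase, in electronic energy, between the reactant and the product, each at its lowest located minimum.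

Which way does each barrier shift, and by how much, measured from the geometry's own level? For the single point with another basis set, in electronic energy in the gas phase, the change from B3LYP-D3(BJ)/def2-SVP to B3LYP-D3(BJ)/6-31G(d)//B3LYP-D3(BJ)/def2-SVP moves the barrier, counted from the reactant at its lowest located minimum, by 0.3 kcal/mol: the two values count as about the same. For the remaining single point, in electronic energy in the gas phase, the change from B3LYP-D3(BJ)/def2-SVP to ωB97X-D/def2-TZVP//B3LYP-D3(BJ)/def2-SVP raises the barrier, counted from the reactant at its lowest located minimum, by 2.4 kcal/mol.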